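Start at the reactant end of the path, with the two molecules as you see them drawn: `C/[N+:2]([CH2-:4])=[CH:9]/C.Cl[C:6]#[CH:3]>>C[N:2]1[CH2:4][C:6](Cl)=[CH:3][C@H:9]1C`. As drawn, from left to right, this step is a 1,3-dipolar cycloaddition of an azomethine ylide to an alkyne.

Take the left-hand molecule and read it atom by atom. N2 carries a positive formal charge and a methyl group, and it has two other carbon neighbours. One of them is C4, a methylene end with a negative formal charge, joined to N2 by a single bond. The other is C9, joined to N2 by a double bond and carrying a methyl group and one hydrogen. Now the other molecule. C3 and C6 share a triple bond; C6 carries the chlorine and C3 carries a hydrogen.

Compare the two sides of the arrow and you can see what the drawing demands. C9 must bond to C3 and C4 must bond to C6, so two bonds form, C9-C3 and C4-C6. In the product as drawn, those two bonds close a five-membered ring that runs N2, C4, C6, C3, C9 and back to N2. C9-N2 drops to a single bond. C3-C6 is drawn as a triple bond on the left of the arrow and as a double bond on the right. The product carries no formal charge, its chlorine still stands on C6, and C9 has become a stereocentre.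

Two conventions now, for the numbers to come. Unless something else is named, an energy here is an electronic energy at B3LYP-D3(BJ)/def2-SVP in the gas phase and a barrier is counted from the complex of the two partners. Charges are IAO charges and bond orders are Wiberg bond orders in the IAO basis.

How long are C9-C3 and C4-C6 near the opening of the stretch in which they change? In the calculation, 1% into the stretch of the path in which the bonds change, the electronic energy at B3LYP-D3(BJ)/def2-SVP in the gas phase stands at 1.7 kcal/mol above the complex of the two partners; C9-C3 is 2.85 Å long (bond order 0.07), C4-C6 is 2.79 Å long (0.07).

Where does the transition state lie? 19% of the stretch of the path in which the bonds change lies before the transition state. Is that early or late? Early or late is judged here by the bond orders: on average the two forming bonds have come 16% of their way at the transition state (early under 40%, late over 60%), which makes it early; the place on the way, in per cent of the stretch, is a second measure. And how high is the climb to it? The climb comes out as a barrier of 2.9 kcal/mol at B3LYP-D3(BJ)/def2-SVP in the gas phase, in electronic energy, above the complex of the two partners. Beside it stands a barrier of 4.2 kcal/mol at ωB97M-V/def2-TZVP//B3LYP-D3(BJ)/def2-SVP in the gas phase, in electronic energy, above the complex of the two partners. The path has a single stage.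

And further on, how long are C9-C3 and C4-C6? On the computed path, 25% into the stretch of the path in which the bonds change, the electronic energy at B3LYP-D3(BJ)/def2-SVP in the gas phase stands at 2.6 kcal/mol above the complex of the two partners; C9-C3 is 2.62 Å long (bond order 0.20), C4-C6 is 2.41 Å long (0.25). The path goes on beyond the point at 25% of that stretch: the energy there is still 89.3 kcal/mol above the minimum at the product end of the path. The calculation gives a reaction energy of -86.7 kcal/mol at B3LYP-D3(BJ)/def2-SVP in the gas phase, in electronic energy, between the minima at the two ends of the path.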